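Question: the ester `[CH2:10]=[CH:3]/[C:2](=[CH:9]\[CH:6]=[CH:1]/[CH3:11])OC(C)=O` has a methyl group at one end of a chain of three conjugated double bonds, and a hydrogen of that methyl group can shift to either of two carbons of the chain; what changes along each path, and what barrier does each path have?

Both paths start from this one reactant and both break H11-C11; the paths differ in the carbon that takes H11.

The one-five hydrogen shift to Z-alkene is drawn as `C=C/[C:2](OC(C)=O)=[CH:9]\[CH:6]=[CH:1]/[CH3:11]>>C=C[C@@H:2](OC(C)=O)/[CH:9]=[CH:6]\[CH:1]=[CH2:11]`. Its name counts along the chain: C11 is position one, then come C1, C6 and C9, and C2 is position five. H11-C2 forms and H11-C11 breaks. C11-C1 rises to a double bond and C6-C9 rises to a double bond, and C1-C6 drops to a single bond and C9-C2 drops to a single bond. The product has C6-C9 drawn as a Z double bond. C2 ends up with four different groups on it: the former H11, the ester oxygen, the vinyl group and the diene chain.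

The one-seven hydrogen shift to EZ-alkenes is drawn as `CC(=O)O/[C:2]([CH:3]=[CH2:10])=[CH:9]/[CH:6]=[CH:1]\[CH3:11]>>CC(=O)O[C:2](=[CH:3]/[CH3:10])/[CH:9]=[CH:6]\[CH:1]=[CH2:11]`. Here the count runs on through C2 and C3, and C10, the methylene end of the vinyl group, is position seven. H11-C10 forms and H11-C11 breaks. C11-C1, C6-C9 and C2-C3 each rise to a double bond, and C1-C6, C9-C2 and C3-C10 each drop to a single bond. The changes at C11-C1, C6-C9, C1-C6 and C9-C2 stand in both paths, and C2-C3 and C3-C10 come in with the shift to C10. The ester oxygen stays on C2, which keeps a double bond, now to C3. The product is again a chain of three conjugated double bonds, with C10 as its methyl group and C11 as a methylene end.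

For what comes next, by bond order is meant the Wiberg bond order in the IAO basis, by charge the IAO charge, at B3LYP-D3(BJ)/def2-SVP. Two things are open: how far has each transfer of H11 come at its transition state, and how high is each barrier?

In the shift to C2, which of the two bonds to H11 has come further? H11-C11 and H11-C2 are about equally far along at the transition state of the one-five hydrogen shift to Z-alkene path. And in the shift to C10? At the transition state of the one-seven hydrogen shift to EZ-alkenes path, H11-C11 and H11-C10 are about equally far along. Where on its path does each saddle point stand? The transition state is central in both paths.

Now the barriers. The level is ωB97M-V/def2-TZVP//B3LYP-D3(BJ)/def2-SVP in the gas phase, the energies are given in electronic energy and a barrier is counted from the reactant at its lowest located minimum, unless something else is named. In the calculation, going from the one-five hydrogen shift to Z-alkene path to the one-seven hydrogen shift to EZ-alkenes path lowers the barrier in electronic energy above the reactant at its lowest located minimum at ωB97M-V/def2-TZVP//B3LYP-D3(BJ)/def2-SVP in the gas phase by 12.3 kcal/mol, from 40.5 kcal/mol to 28.2 kcal/mol. The answer to the fork is that the one-seven hydrogen shift to EZ-alkenes path is favoured over the one-five hydrogen shift to Z-alkene path, of the paths computed.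

What sets the two transition states apart? The two paths are about the same in the mean share of their change in bond order that the two forming and breaking bonds have made, the charge on H11, the charge on C11 and the synchronicity, all at the transition state. The carbons that take H11 are two different atoms: C2 bears the ester oxygen and C10 is a methylene end. The computed saddle points have a charge of 0.11 e on C2 at the transition state of the one-five hydrogen shift to Z-alkene path and a charge of -0.33 e on C10 at the transition state of the one-seven hydrogen shift to EZ-alkenes path.

What of the far ends of the two paths? The reaction energy in electronic energy between the reactant and the product, each at its lowest located minimum at ωB97M-V/def2-TZVP//B3LYP-D3(BJ)/def2-SVP in the gas phase on the one-five hydrogen shift to Z-alkene path, 3.9 kcal/mol, is higher than that on the one-seven hydrogen shift to EZ-alkenes path, 0.5 kcal/mol.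

Finally, for the method that supplied the structures, the barrier in electronic energy above the reactant at its lowest located minimum at B3LYP-D3(BJ)/def2-SVP in the gas phase on the one-seven hydrogen shift to EZ-alkenes path, 22.8 kcal/mol, is lower than that on the one-five hydrogen shift to Z-alkene path, 39.6 kcal/mol.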